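What sits on the reacting atoms in `C1CC[S:3]CC1.COC(=O)[CH2:4][Cl:9]>>COC(=O)[CH2:4][S+:3]1CCCCC1.[Cl-:9]`? Read the drawing and trust nothing else. The sulfide `C1CC[S:3]CC1` is a saturated ring of six atoms. Its sulfur, S3, is bonded to two ring carbons and to nothing else. In `COC(=O)[CH2:4][Cl:9]`, C4 is a methylene carbon with two hydrogens, and it bears Cl9 and the ester group. On the right of the arrow, S3 carries a formal positive charge and Cl9 stands alone as chloride. So S3-C4 forms and C4-Cl9 breaks. The step drawn here, read from left to right, is a bimolecular alkylation of a sulfide by an alkyl halide to a sulfonium salt.

What could one foresee from these drawings alone? The forecaster pictured sulfur attacking C4 from the side opposite the chlorine. It reasoned that a single displacement would have one barrier and no intermediate, and it concluded that the path would run in one stage. The forecaster reasoned that making charges from neutral partners would cost energy. It expected the ester group to make C4 electrophilic and to ease that cost. The forecaster judged that S3-C4 and C4-Cl9 would change together, and it expected the transition state to sit near the middle of the path.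

Each of these can now be checked. Barriers are counted from the complex of the two partners; unless something else is named they are given in electronic energy, in a conductor-like polarizable continuum model of acetonitrile, at B3LYP-D3(BJ)/ma-def2-SVP (with p functions on hydrogen); the geometries were optimised in that medium too. Bond orders are Wiberg bond orders in the IAO basis.

Where does the transition state lie? The transition state comes at 46% of the stretch of the path in which the bonds change. How far apart do S3, C4 and Cl9 stand there? 46% into the stretch of the path in which the bonds change, the electronic energy at B3LYP-D3(BJ)/ma-def2-SVP (with p functions on hydrogen) in a conductor-like polarizable continuum model of acetonitrile stands at 13.4 kcal/mol above the complex of the two partners; S3-C4 is 2.46 Å long (bond order 0.39), C4-Cl9 is 2.34 Å long (0.44). On the position of that point, the blind forecast that the transition state would be central holds: the two forming and breaking bonds have made 48% of their change in bond order at the transition state, on average: by that measure (under 40% early, over 60% late) it is central; where it lies on the way, in per cent of the stretch, is another measure.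

How high is the climb? The calculation returns a barrier of 21.8 kcal/mol in electronic energy above the complex of the two partners at ωB97M-V/def2-TZVP//B3LYP-D3(BJ)/ma-def2-SVP (with p functions on hydrogen) in a conductor-like polarizable continuum model of acetonitrile. The path's own barrier is a barrier of 13.4 kcal/mol in electronic energy above the complex of the two partners at B3LYP-D3(BJ)/ma-def2-SVP (with p functions on hydrogen) in a conductor-like polarizable continuum model of acetonitrile. The blind forecast of 20.0 kcal/mol for the barrier in electronic energy above the complex of the two partners at B3LYP-D3(BJ)/ma-def2-SVP (with p functions on hydrogen) in a conductor-like polarizable continuum model of acetonitrile was 6.6 kcal/mol too high.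

Take S3-C4: S3-C4 reaches half of its change at 54% of the stretch of the path in which the bonds change. Take C4-Cl9: C4-Cl9 reaches half of its change at 43% of that stretch. On the sequence of the two bonds, the blind forecast that the two bonds would change together along the path has the numbers leaning against it: they put C4-Cl9 ahead, though not by enough on every measure for a firm call.

How many stages does the path pass through? The forecast that the path would run in one stage holds: the path has a single stage.

What is left of C4-Cl9 past the transition state? 94% into the stretch of the path in which the bonds change, the electronic energy at B3LYP-D3(BJ)/ma-def2-SVP (with p functions on hydrogen) in a conductor-like polarizable continuum model of acetonitrile stands at 0.0 kcal/mol above the complex of the two partners; S3-C4 is 1.97 Å long (bond order 0.86), C4-Cl9 is 2.82 Å long (0.06). At 94% of that stretch the path is not yet at its end: the energy there lies 6.3 kcal/mol above the minimum at the product end of the path. The calculation gives a reaction energy in electronic energy between the minima at the two ends of the path at B3LYP-D3(BJ)/ma-def2-SVP (with p functions on hydrogen) in a conductor-like polarizable continuum model of acetonitrile that comes to -6.3 kcal/mol.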